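`[CH:4]#[N+:8][O-:2].C[C:3](C)=[CH:1]c1ccccc1`

Two alkenes, one dipole. I start with what is drawn. The dipole is `[CH:4]#[N+:8][O-:2]`, with C4 at its carbon end, N8 in the middle and O2 at its oxygen end. The alkene carbons are C1 and C3. C3 carries two methyl groups in both partners. C1 carries one hydrogen and the group that varies: phenyl in `C[C:3](C)=[CH:1]c1ccccc1`, formyl in `C[C:3](C)=[CH:1]C=O`. The change sits directly on an atom that gains a bond. Which bonds form? C4-C3 forms, and O2-C1 forms. I commit to that pairing: the dipole's carbon goes to C3, and its oxygen goes to C1. At the transition state the reacting atoms make a ring of five.

What would one expect from these structures alone? The forecaster reasoned that a conjugated aldehyde would lower the alkene's empty orbital strongly. It expected that orbital to interact with the filled orbital of the dipole. The forecaster argued that the carbonyl would stabilize negative charge developing at C1. It expected the s-cis arrangement to keep the carbonyl conjugated at the transition state. The forecaster judged that a phenyl ring would lower the empty orbital much less. It also thought the ring should raise the alkene's filled orbital only modestly. It expected a cost from lost conjugation as C1 pyramidalized. The forecaster assumed that the two methyl groups on C3 would weigh on both members alike. The forecaster concluded that the formyl member would have the lower barrier, and it guessed a size for the gap.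

Barriers are counted from the separated molecules; unless something else is named they are given in electronic energy, in the gas phase, at ωB97M-V/def2-TZVP//B3LYP-D3(BJ)/def2-SVP. The blind forecast that the formyl member would have the lower barrier holds: the barrier in electronic energy above the separated molecules at ωB97M-V/def2-TZVP//B3LYP-D3(BJ)/def2-SVP in the gas phase for the formyl member, 16.3 kcal/mol, is lower than that for the phenyl member, 18.2 kcal/mol. As to the size, the blind forecast of 3.0 kcal/mol for the gap by which the formyl member would lie below the other, both barriers taken in electronic energy above the separated molecules at ωB97M-V/def2-TZVP//B3LYP-D3(BJ)/def2-SVP in the gas phase, came out 1.1 kcal/mol too large, which counts as a hit. For the swap on C1, the barrier in electronic energy above the separated molecules at ωB97M-V/def2-TZVP//B3LYP-D3(BJ)/def2-SVP in the gas phase of the phenyl member lies 1.9 kcal/mol above that of the formyl member.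

Now I open each transition state. The group sits on C1. I ask about O2-C1, then about C4-C3, then about how evenly the two bonds change. The bond orders are of Wiberg's kind, in the IAO basis, at B3LYP-D3(BJ)/def2-SVP. Bond by bond, the two members are about the same in the mean share of their change in bond order that the two forming bonds have made, the share of its change in bond order that C4-C3 has made and the share of its change in bond order that O2-C1 has made, all at the transition state. On the place along the path, the transition state is early in both members. Within the formyl member I can rank the pair: at the transition state of the formyl member, C4-C3 is further along than O2-C1.

How evenly do the two bonds change? The phenyl member shows a synchronicity of 0.75 at the transition state of the phenyl member, beside a synchronicity of 0.70 at the transition state of the formyl member.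

Where does each step end? The products are `C[C:3]1(C)[CH:4]=[N:8][O:2][C@H:1]1c1ccccc1` and `C[C:3]1(C)[CH:4]=[N:8][O:2][C@H:1]1C=O`, each with a five-membered ring of O2, N8, C4, C3 and C1. The reaction energy in electronic energy between the separate, relaxed molecules of the two sides at ωB97M-V/def2-TZVP//B3LYP-D3(BJ)/def2-SVP in the gas phase for the formyl member, -43.7 kcal/mol, is higher than that for the phenyl member, -47.9 kcal/mol.

I end on the two barriers once more. The barrier in electronic energy above the separated molecules at B3LYP-D3(BJ)/def2-SVP in the gas phase for the phenyl member, 12.9 kcal/mol, is higher than that for the formyl member, 11.5 kcal/mol.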